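In `C[C:8](C)=[CH:9][CH2:2][O:7][S@@:5](=O)c1ccc([N+](=O)[O-])cc1>>C[C:8](C)([CH:9]=[CH2:2])[S@:5](=O)(c1ccc([N+](=O)[O-])cc1)=[O:7]`, with C8-S5 to be made and C2-O7 to be broken, what barrier does the step have, and where does that barrier stand among the steps of its class?

The step drawn here, read from left to right, is a [2,3] rearrangement of an allyl sulfinate to an allyl sulfone.

The reactant is an ester of a sulfinic acid. S5 carries one doubly bonded oxygen, O7, and a benzene ring with a nitro group para to sulfur, and it is a stereocentre as drawn. O7 links S5 to the allyl chain, which runs from the methylene carbon C2 through the CH carbon C9 to C8. C9 and C8 share the double bond of the chain, and C8 carries two methyl groups. The new bond C8-S5 therefore forms at the dimethyl-substituted end of the chain, while C2-O7 breaks at the methylene end. C8-C9 drops to a single bond, C9-C2 rises to a double bond, and O7-S5 rises to a double bond. S5, O7, C2, C9 and C8 are the reacting atoms, and at the saddle point they form a ring of five atoms. In the product, C8 is a quaternary carbon bearing two methyl groups, S5 and a vinyl group ending in C2, and S5 now bears two doubly bonded oxygens, C8 and the nitro-substituted ring.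

Gas phase, electronic energies, barriers from the reactant at its lowest located minimum; the geometries come from B3LYP-D3(BJ)/def2-SVP. From B3LYP-D3(BJ)/def2-SVP to B3LYP-D3(BJ)/def2-TZVP this step's barrier goes from 29.8 kcal/mol to 23.4 kcal/mol: by -6.4 kcal/mol. For that change the class's median is -7.2 kcal/mol over 38 steps computed alike; eight of ten lie between -7.8 kcal/mol and -6.3 kcal/mol; this step lies inside that span. With the median of the class added, the barrier at B3LYP-D3(BJ)/def2-SVP met the one at B3LYP-D3(BJ)/def2-TZVP within 0.9 kcal/mol in eight of ten or more of the counted steps; the same sum and allowance serve for a next step computed alike. With nothing added this step's barriers at B3LYP-D3(BJ)/def2-SVP and at B3LYP-D3(BJ)/def2-TZVP lie 6.4 kcal/mol apart; the class's median added gives a sum of 22.6 kcal/mol, 0.8 kcal/mol away: within the allowance. This step is itself among the 38 steps counted.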